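`COC[SiH2:3][O:5]/[CH:1]=[CH:9]\[C:2](C)=[O:8]`

The bond to be made is O8-Si3 and the bond to be broken is O5-Si3, in the reaction `COC[SiH2:3][O:5]/[CH:1]=[CH:9]\[C:2](C)=[O:8]>>COC[SiH2:3][O:8]/[C:2](C)=[CH:9]\[CH:1]=[O:5]`. Si3 is bound to O5 on the left of the arrow and to O8 on the right. It keeps its two hydrogens and its methoxymethyl group on both sides.

What links the two oxygens? A chain of three carbons does. O5 sits on C1, C1 is joined to C9, C9 is joined to C2, and C2 bears O8 and a methyl group. C1 and C9 each carry one hydrogen. As drawn, O5 and C2 lie on the same side of the double bond between C1 and C9.

What must the chain do once silicon has changed oxygen? In the reactant, O5 is the oxygen of a silyl enol ether and O8 is the ketone oxygen on C2. With silicon on O8, this pattern of bonds is reversed along the chain. C2-C9 rises to a double bond and C9-C1 drops to a single bond. C1-O5 rises to a double bond and O8-C2 drops to a single bond.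

What stands at the far end of the step? The product is an aldehyde at C1, with O5 as its oxygen, and a silyl enol ether at C2, with O8 and C1 on the same side of the new double bond between C2 and C9. The two structures are isomers: every atom of the reactant is found in the product, and neither structure carries a formal charge.

How high is the saddle point for this exchange of oxygens?

Each number in a solvent rests on single points at the gas-phase geometries, in electronic energy at B3LYP-D3(BJ)/def2-SVP, and is set against the gas phase; the barrier is counted from the minimum at the reactant end of the path; up to 0.5 kcal/mol counts as about the same.

In the calculation the shift of Si3 from O5 to O8 has a barrier of 7.2 kcal/mol in the gas phase.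

In the conductor-like model acetonitrile lowers the barrier by 1.4 kcal/mol and toluene lowers it by 0.8 kcal/mol.

In SMD acetonitrile lowers the barrier by 1.5 kcal/mol and toluene lowers it by 0.6 kcal/mol.

For each solvent the two continuum models, the conductor-like one and SMD, give barriers within 0.5 kcal/mol of each other.

Charges are IAO charges.

The labelled atoms are the silicon Si3, the oxygens O5 and O8, and the chain carbons C1, C9 and C2; at them O8-Si3 forms, O5-Si3 breaks, C2-C9 rises to a double bond, C1-O5 rises to a double bond, O8-C2 drops to a single bond and C9-C1 drops to a single bond.

The labelled atoms bear about as much charge, whatever its sign, at the transition state as at the reactant end of the path.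

In every 100 steps computed alike whose labelled atoms bear about as much charge, signs aside, at the transition state, acetonitrile in the conductor-like model lowers the barrier in 46, raises it in 18 and leaves it about the same in 36: this step belongs to the 46 with the lower barrier; in SMD acetonitrile lowers this step's barrier.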